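One group differs between my two structures, and nothing else. In `N/[C:2]([C:5](=[O:3])[OH:4])=[CH:7]/O` a hydroxy group sits on C7. In `C/[CH:7]=[C:2](/N)[C:5](=[O:3])[OH:4]` a methyl group sits there instead. I note where that is. C7 is an atom that takes on a new bond in this step.

I write out the step itself: `N/[C:2]([C:5](=[O:3])[OH:4])=[CH:7]/O>>N[C:2](=[C:5]=[O:3])[CH:7](O)[OH:4]`. The hydroxyl oxygen O4 leaves the carboxyl carbon C5 and lands on C7. C7-O4 forms. C5-O4 breaks. The reacting atoms C7, C2, C5 and O4 close a ring of four atoms at the transition state. What remains at C5 is a ketene unit. The methyl member does the same thing: `C/[CH:7]=[C:2](/N)[C:5](=[O:3])[OH:4]>>C[C@H:7]([OH:4])[C:2](N)=[C:5]=[O:3]`.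

My questions are these. How high is each barrier? How long is C7-O4 at each transition state? How long is C5-O4 there? Where does each step end?

I need a convention before any energy: energies are given in electronic energy at ωB97M-V/def2-TZVP//B3LYP-D3(BJ)/def2-SVP in the gas phase, unless something else is named, and a barrier is counted from the minimum at the reactant end of the path. The calculation gives the answer on the barriers: going from the methyl member to the hydroxy member lowers the barrier in electronic energy above the minimum at the reactant end of the path at ωB97M-V/def2-TZVP//B3LYP-D3(BJ)/def2-SVP in the gas phase by 8.3 kcal/mol, from 70.8 kcal/mol to 62.5 kcal/mol.

Now the transition states. The changed group stands on C7. The bond I ask about at once is C7-O4. The calculation finds that C7-O4 at the transition state of the hydroxy member, 1.93 Å, is longer than that bond at the transition state of the methyl member, 1.86 Å. Then I turn to the bond that O4 gives up. The calculation finds that C5-O4 at the transition state of the methyl member, 1.62 Å, is longer than that bond at the transition state of the hydroxy member, 1.55 Å.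

How far have the two bonds come? A definition is needed here: bond orders are Wiberg bond orders in the IAO basis, at B3LYP-D3(BJ)/def2-SVP. By that count, the mean share of their change in bond order that the two forming and breaking bonds have made at the transition state of the methyl member, 46%, is larger than that at the transition state of the hydroxy member, 36%. As for position on the path, the transition state of the hydroxy member is early, and the transition state of the methyl member is central.

How evenly do the bonds change? The calculation says that the synchronicity at the transition state of the methyl member, 0.93, and that at the transition state of the hydroxy member, 0.88, are about the same. I take that as the finding and move on.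

Where does each step end? According to the calculation, the reaction energy in electronic energy between the minima at the two ends of the path at ωB97M-V/def2-TZVP//B3LYP-D3(BJ)/def2-SVP in the gas phase for the hydroxy member, 30.4 kcal/mol, is lower than that for the methyl member, 31.8 kcal/mol.

Back to C7-O4 at the transition state.

In this pair the lower barrier in electronic energy above the minimum at the reactant end of the path at ωB97M-V/def2-TZVP//B3LYP-D3(BJ)/def2-SVP in the gas phase goes with the longer C7-O4 distance at the transition state.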